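Groups at the reacting atoms, read off the drawings. In `CO[B:4](OC)[CH2:7]/[CH:3]=[CH:6]/C`, B4 carries two methoxy groups and the methylene carbon C7. C7 is joined to C3, which bears one hydrogen and is double-bonded to C6. C6 carries one hydrogen and a methyl group, and the double bond C6-C3 is drawn trans. In `FC[CH:9]=[O:2]`, C9 is the aldehyde carbon: it bears one hydrogen and a fluoromethyl group, and it is double-bonded to O2. The fluorine sits on the carbon next to C9, and it stands on no reacting atom. The product as drawn is `CO[B:4](OC)[O:2][C@@H:9](CF)[C@@H:6](C)[CH:3]=[CH2:7]`.

The step drawn here, read from left to right, is an allylboration of an aldehyde.

Now the account of the step, atom by atom. Two bonds form: C6-C9 joins the methyl-bearing end of the carbon chain to the aldehyde carbon, and B4-O2 joins boron to the aldehyde oxygen. One bond breaks: C7-B4 is lost. The remaining three bonds change their order, and here the drawings show it directly. C3-C7 rises to a double bond. C6-C3 drops to a single bond. O2-C9 drops to a single bond.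

Reading the carbon chain across the arrow, C7 starts as the methylene carbon on boron and ends as the bare terminal carbon of a vinyl group. That vinyl group, C3 and C7, now hangs on C6. C6 keeps its methyl group and its hydrogen, and it gains C9 as a neighbour. C9 keeps its fluoromethyl group and its hydrogen, and it now carries O2 as an oxygen on a single bond. Both C6 and C9 are stereocentres in the product, each drawn with a defined configuration.

Boron has three neighbours on both sides of the arrow. The two methoxy oxygens stay on B4, and the third neighbour is C7 on the left and O2 on the right. The methoxy groups, the methyl group and the fluoromethyl group all come through the step unchanged.

At the saddle point the reacting atoms B4, O2, C9, C6, C3 and C7 form a ring of six atoms, in a chair.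

Energies are electronic, at B3LYP-D3(BJ)/def2-SVP in the gas phase, counted from the complex of the two partners; how far a bond has come means the share made of its change in Wiberg bond order between the path's two ends. 10.2 kcal/mol up to the saddle point, -33.7 kcal/mol from end to end of the path. The saddle point has C6-C9 at 2.32 Å (bond order 0.26), B4-O2 at 1.62 Å (bond order 0.61) and C7-B4 at 1.71 Å (bond order 0.73). At the saddle point the three forming and breaking bonds have come 34% of their way on the mean; its class, 67 steps computed alike, has a median of 38%, with eight of ten from 29% to 45%: this step lies inside that span. Of these steps the half with a reaction energy of -36.4 kcal/mol or under has its saddle points at a median of 34%, the other half at 43%: in this class the bonds have come less far at the saddle points of the more downhill steps; this step is of the less downhill half. Three classes, computed alike and ordered by their median reaction energies, each with that median and, behind it, the median of how far the bonds have come at its saddle points: this step's own class, 67 steps: -36.4 kcal/mol, 38%; 90 steps of the kind a Wolff rearrangement: -23.2 kcal/mol, 40%; 42 steps of the kind a Chugaev elimination: +2.6 kcal/mol, 45%. Eight of ten or more of the steps of this step's class keep within 9 points of its median; allow for as much on a next step of the class; less far the more downhill that next step is. At the more reliable ωB97M-V/def2-TZVP the median reaction energy for the Wolff rearrangement would be about -33 kcal/mol in place of -23.2 kcal/mol.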